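Two bonds have to be made in `C1CC12[CH:6]=[CH:5][CH:2]=[CH:3]2.c1coc([CH:7]=[O:8])n1>>c1coc([C@H:7]2[C@H:6]3C4(CC4)[C@H:3]([CH:2]=[CH:5]3)[O:8]2)n1`: C6-C7 and C3-O8. C7-O8, C6-C5 and C2-C3 each drop to a single bond, and C5-C2 rises to a double bond. The step drawn here, read from left to right, is a hetero-Diels-Alder reaction of a diene with a heterodienophile. C6 and C3 are the two ends of the diene in the five-membered ring of `[CH:5]1=[CH:6]C2([CH:3]=[CH:2]1)CC2`, and both are bonded to the spiro carbon that also belongs to the three-membered ring. C7 is the aldehyde carbon of `[O:8]=[CH:7]c1ncco1`, attached to the oxazole ring at the carbon between oxygen and nitrogen, and O8 is the aldehyde oxygen. In the product `[CH:2]1=[CH:5][C@H:6]2[C@H:7](c3ncco3)[O:8][C@@H:3]1C21CC1`, C7 carries the oxazole ring, O8 links C7 to C3, and the spiro carbon stands as a one-atom bridge between C6 and C3. The saddle point and the minima on both sides were optimised at B3LYP-D3(BJ)/def2-SVP; every other level here is a single point on those geometries. At the saddle point the reacting atoms C6, C7, O8, C3, C2 and C5 form a ring of six atoms, and the transition state is exo. How high does this saddle point stand above the two separate molecules, and where does the product lie relative to them? How far do those numbers differ from one level to another on these structures?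

Unless the sentence names something else, read every energy as electronic energy at B3LYP-D3(BJ)/def2-SVP in the gas phase and every barrier as measured from the separated molecules. The calculation gives a barrier of 17.5 kcal/mol at B3LYP-D3(BJ)/def2-SVP in the gas phase, in electronic energy, above the separated molecules. The minima yield a -5.1 kcal/mol reaction energy at B3LYP-D3(BJ)/def2-SVP in the gas phase, in electronic energy, between the separate, relaxed molecules of the two sides. Next comes a level with another functional in the basis set of the reference, and this single point gives a barrier of 18.7 kcal/mol at ωB97X-D/def2-SVP//B3LYP-D3(BJ)/def2-SVP in the gas phase, in electronic energy, above the separated molecules. Across the step it yields a -11.5 kcal/mol reaction energy at ωB97X-D/def2-SVP//B3LYP-D3(BJ)/def2-SVP in the gas phase, in electronic energy, between the separate, relaxed molecules of the two sides. With B3LYP-D3(BJ)/def2-SVP as the reference, ωB97X-D/def2-SVP//B3LYP-D3(BJ)/def2-SVP gives a barrier, counted from the separated molecules, that is 1.2 kcal/mol higher, in electronic energy in the gas phase. The remaining level changes both the functional and the basis set, and here the saddle point comes out with a barrier of 19.5 kcal/mol at ωB97M-V/def2-TZVP//B3LYP-D3(BJ)/def2-SVP in the gas phase, in electronic energy, above the separated molecules. For the minima the single points yield a -9.4 kcal/mol reaction energy at ωB97M-V/def2-TZVP//B3LYP-D3(BJ)/def2-SVP in the gas phase, in electronic energy, between the separate, relaxed molecules of the two sides. With B3LYP-D3(BJ)/def2-SVP as the reference, ωB97M-V/def2-TZVP//B3LYP-D3(BJ)/def2-SVP gives a barrier, counted from the separated molecules, that is 2.0 kcal/mol higher, in electronic energy in the gas phase.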